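In the reaction as drawn, `[BH3-:5][NH3+:7].CCC/[CH:8]=[N:6]/C>>[BH2:5][NH2:7].CCC[CH2:8][NH:6]C`, a propyl chain sits on C8 and a methyl group on N6, and these two atoms are joined by the double bond of the imine `CCC/[CH:8]=[N:6]/C`. C8 carries one hydrogen of its own, and N6 carries none. The other molecule, `[BH3-:5][NH3+:7]`, holds no carbon at all: B5 and N7 are bonded to each other, each bears three hydrogens, and the drawing puts a formal negative charge on B5 and a formal positive charge on N7. Among those hydrogens two are named here, H5 on B5 and H7 on N7. The step drawn here, read from left to right, is a transfer of two hydrogens from an amine borane to an imine.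

Two bonds break, B5-H5 and H7-N7, and two bonds form, H5-C8 and H7-N6. The hydrogen that leaves boron thus arrives at carbon, and the hydrogen that leaves N7 arrives at the nitrogen of the imine. C8-N6 drops to a single bond in the same step. The propyl chain and the methyl group stay as they are drawn on the left, and the two unnamed hydrogens on each of B5 and N7 stay in place. In the products the new bonds leave C8 with two hydrogens besides its propyl chain and N6 with one hydrogen besides its methyl group, while B5 and N7, still bonded to each other, bear two hydrogens each and the drawing shows them uncharged.

Electronic energies in the gas phase, barriers from the separated molecules; both levels on geometries from B3LYP-D3(BJ)/def2-SVP. The barrier of this step: 5.3 kcal/mol at B3LYP-D3(BJ)/def2-SVP; 11.8 kcal/mol at ωB97M-V/def2-TZVP; the move, +6.5 kcal/mol. That move has a median of +7.1 kcal/mol in its class (52 steps computed alike) and runs from +6.5 kcal/mol to +8.6 kcal/mol in eight of ten: this step lies at the lower edge of that span. In eight of ten or more of these steps the class's median, added to the barrier at B3LYP-D3(BJ)/def2-SVP, gave the barrier at ωB97M-V/def2-TZVP to within 1.5 kcal/mol: on a next step of the class computed alike allow for that much. This step's own sum, 12.4 kcal/mol, misses its barrier at ωB97M-V/def2-TZVP by 0.6 kcal/mol: within the allowance; taken as it is, the barrier at B3LYP-D3(BJ)/def2-SVP misses that at ωB97M-V/def2-TZVP by 6.5 kcal/mol; this step is one of the 52 steps counted.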